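`C[C:8](C)=[C:5](N)[CH:3]=[C:4]=[NH:2]`

As drawn, C8 bears two methyl groups, its double-bond partner C5 bears an amino group, and C3, next to C5, bears one hydrogen, in the step `C[C:8](C)=[C:5](N)[CH:3]=[C:4]=[NH:2]>>[H]/[N:2]=[C:4]1/[CH:3]2[C:5]1(N)[C:8]2(C)C`. In this step, as in every member of its class, two carbon-carbon bonds form and two carbon-carbon double bonds become single bonds; the members are steps that start from one molecule, all from a public data set and recomputed here. In the steps of one class the same bonds change and the same ones share an atom; the members have at most 9 non-hydrogen atoms. The reactant is a single open-chain molecule whose carbon backbone runs C8, C5, C3, C4 and ends at the nitrogen N2. C8 and C5 are joined by a double bond, and a single bond links C5 to C3. The atoms C3, C4 and N2 form a ketenimine unit: C3 is doubly bonded to C4, C4 is doubly bonded to N2, and N2 bears one hydrogen. Each new bond spans one atom of the backbone: C5-C4 forms across C3, and C8-C3 forms across C5. C5-C8 drops to a single bond, and C3-C4 drops to a single bond. The product is bicyclic, with two three-membered rings, one made of C3, C4 and C5, the other of C3, C5 and C8, and the two rings share the C5-C3 bond. C5, bearing the amino group, and C3, bearing its hydrogen, are the bridgehead atoms; C8 bears the two methyl groups, and C4 bears the doubly bonded N2. Measured from the minimum at the reactant end of the path, the two barriers share one level, B3LYP-D3(BJ)/def2-SVP in the gas phase, which also gave geometries and harmonic frequencies; in this class one molecule passes through the saddle point. Zero-point energy is what a molecule's vibrations keep at absolute zero; a barrier takes in its change from starting point to saddle point. -1.4 kcal/mol: that is the correction of this step, whose barrier is 59.2 kcal/mol in electronic energy and 57.8 kcal/mol with zero-point energy. In the 45 steps counted for this class the median correction is -1.7 kcal/mol, four in five from -2.5 kcal/mol to -0.2 kcal/mol; this step's correction lies inside that range. An estimate for a further step of the class: its electronic barrier with 1.7 kcal/mol taken off, give or take 1.5 kcal/mol; at least four counted steps in five bear that out. Here: 57.5 kcal/mol with the median correction, 57.8 kcal/mol by the calculation: 0.3 kcal/mol apart, inside the margin.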